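`C[Si](C)(C)[C:10](=[O:8])[CH:3]=[C:7]=[O:9].C[C:5]#[CH:6]`

Question: which bonds are new and which are gone when the two molecules of this step combine, and where does the step stand in its class?

As drawn, a trimethylsilyl group sits on C10, next to O8, a methyl group sits on C5 of the alkyne, and C6 carries one hydrogen: `C[Si](C)(C)[C:10](=[O:8])[CH:3]=[C:7]=[O:9].C[C:5]#[CH:6]>>C[Si](C)(C)[c:10]1[o:8][c:5](C)[cH:6][c:7](=[O:9])[cH:3]1`.

The step drawn here, read from left to right, is a [4+2] cycloaddition of an alpha-oxoketene with an alkyne to a 4H-pyran-4-one.

In the alpha-oxoketene `C[Si](C)(C)[C:10](=[O:8])[CH:3]=[C:7]=[O:9]`, C7 is the ketene carbon, doubly bonded to O9 and to C3. C3 carries one hydrogen and is singly bonded to C10, a carbonyl carbon doubly bonded to O8. The alkyne `[CH:6]#[C:5]C` has its triple bond between C5 and C6. The product `Cc1cc(=O)cc([Si](C)(C)C)o1` is a six-membered ring with one ring oxygen.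

Two bonds are new: O8-C5 forms between the carbonyl oxygen and the methyl-bearing alkyne carbon, and C7-C6 forms between the ketene carbon and the hydrogen-bearing alkyne carbon. O8-C10 drops to a single bond, C3-C7 drops to a single bond, and C10-C3 rises to a double bond. C5-C6, a triple bond in the alkyne, is a double bond in the ring. In the product, O8 stands between C10, with the trimethylsilyl group, and C5, with the methyl group. C7 is the ring carbonyl carbon, flanked by C3 and C6, which each carry one hydrogen.

All energies are electronic energies in the gas phase; reaction energies are differences between the separate, relaxed molecules of the two sides; the geometries come from B3LYP-D3(BJ)/def2-SVP and stay the same at both levels.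

At B3LYP-D3(BJ)/def2-SVP this step's reaction energy is -67.9 kcal/mol; at B3LYP-D3(BJ)/def2-TZVP it is -60.7 kcal/mol; the shift is +7.2 kcal/mol.

Among the 277 steps counted for this class, the median shift is +7.7 kcal/mol, with eight of ten between +7.0 kcal/mol and +8.8 kcal/mol; among those counted, this step lies inside that span.

With a further step of this class in hand, the class's rule gives its reaction energy at B3LYP-D3(BJ)/def2-TZVP as the one at B3LYP-D3(BJ)/def2-SVP plus 7.7 kcal/mol, with a margin of 1.1 kcal/mol, that span's farthest reach from its median; the margin tells how well the one level can stand in for the other in this class, not how accurate either is.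

This step by the rule: -67.9 kcal/mol plus 7.7 kcal/mol comes to -60.2 kcal/mol; the value computed at B3LYP-D3(BJ)/def2-TZVP is -60.7 kcal/mol; the difference, 0.5 kcal/mol, is inside the margin.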